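Which bonds have to be made and broken in `C[N:7]=[C:8]=Nc1ccco1.[O:9]=[CH:2][OH:3]>>C[NH:7]/[C:8](=N/c1ccco1)[O:9][CH:2]=[O:3]`, and how high is the barrier of that change?

Two bonds have to be made, N7-H3 and C8-O9, and one has to be broken, O3-H3. As drawn, from left to right, this step is an addition of a carboxylic acid to a carbodiimide over a ring of six, giving the O-acylisourea.

In the carbodiimide, C8 stands between N7 and an unlabelled nitrogen, with a double bond to each. N7 bears a methyl group. The unlabelled nitrogen bears a furan ring, attached through the ring carbon next to the ring oxygen. The other molecule is formic acid: C2 bears one hydrogen, a double bond to O9 and a single bond to O3, and O3 bears H3. The acid's two oxygens have different tasks: O9 is the atom that bonds to C8, and O3 is the atom that gives up H3, which ends on N7. N7-C8 drops to a single bond. O9-C2 drops to a single bond, and C2-O3 rises to a double bond. In the product, C8 bears O9 as its new neighbour and keeps its double bond to the unlabelled nitrogen; N7 now bears the former H3 beside its methyl group, and C2 now bears a double bond to O3.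

Both barriers count from the separated molecules, at B3LYP-D3(BJ)/def2-SVP, with geometries and harmonic frequencies of that level, as ideal gases at 298.15 K and 1 atm each; in this class two molecules meet at the saddle point. A free energy of activation holds more than the electronic barrier: the changes in zero-point energy and thermal enthalpy, and the entropy change times minus the temperature. The electronic barrier of this step, 3.9 kcal/mol, becomes 14.7 kcal/mol in free energy: the correction amounts to +10.8 kcal/mol. Taken alone the entropy term amounts to +12.4 kcal/mol; joining two freely moving molecules into one unit at the saddle point trades translation and rotation for vibration. +10.4 kcal/mol is the median correction over 53 of the class's steps, and +9.5 kcal/mol to +11.4 kcal/mol holds four in five of them; the step told here lies inside that range. Add 10.4 kcal/mol to a further step's electronic barrier to estimate its barrier in free energy; of the class's counted steps at least four in five lay within the margin, 1.0 kcal/mol. For this step the sum is 14.3 kcal/mol, the computed barrier 14.7 kcal/mol: a gap of 0.4 kcal/mol, inside the margin. On the same geometries the more reliable ωB97M-V/def2-TZVP gives this step an electronic barrier of 10.1 kcal/mol.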